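`[CH:9]#[N+:4][O-:3].C/[CH:5]=[N:8]/C`

C9-N8 and O3-C5 are the two bonds that have to be made in `[CH:9]#[N+:4][O-:3].C/[CH:5]=[N:8]/C>>C[C@@H:5]1[O:3][N:4]=[CH:9][N:8]1C`. As drawn, from left to right, this step is a 1,3-dipolar cycloaddition of a nitrile oxide to an imine. The nitrile oxide `[CH:9]#[N+:4][O-:3]` is a chain of three heavy atoms: C9 carries one hydrogen and is triply bonded to N4, and N4 carries O3. As drawn, N4 bears a formal positive charge and O3 a formal negative charge, and the molecule as a whole is neutral. C9 and O3 are the two ends of this chain, and these ends are the atoms that take up the new bonds. The imine `C/[CH:5]=[N:8]/C` contributes a carbon-nitrogen double bond between C5 and N8. C5 carries one hydrogen and one methyl group, while N8 carries one methyl group and no hydrogen. The double bond is drawn with a fixed geometry, its two methyl groups on opposite sides. The labels pair the ends: C9, the carbon end of the chain, is joined to the nitrogen N8, and O3, the oxygen end, is joined to the carbon C5. Across the arrow, C9-N4 drops from a triple to a double bond and N8-C5 drops to a single bond. At the saddle point the reacting atoms form a ring of five atoms: C9, N4, O3, C5 and N8. The product `C[C@@H:5]1[O:3][N:4]=[CH:9][N:8]1C` contains a new ring of five atoms and carries no formal charges. In it, C9 bears its hydrogen and N8 its methyl group, and C5 has become a stereocentre with four different substituents: hydrogen, methyl, O3 and N8. Counted from the separated molecules: electronic energies, gas phase, geometries from B3LYP-D3(BJ)/def2-SVP throughout. 9.1 kcal/mol at B3LYP-D3(BJ)/def2-SVP, 11.1 kcal/mol at B3LYP-D3(BJ)/def2-TZVP: this step's barrier moves by +2.0 kcal/mol between the two. Its class, 57 steps computed alike, has a median of +3.1 kcal/mol for that change, with eight of ten from +2.1 kcal/mol to +4.2 kcal/mol: this step lies under the lower end of that span. What to allow for on a next step of this class computed alike: 1.1 kcal/mol around the barrier at B3LYP-D3(BJ)/def2-SVP with the class's median added, as in eight of ten or more of these steps. For this step the sum is 12.2 kcal/mol and the barrier at B3LYP-D3(BJ)/def2-TZVP 11.1 kcal/mol: 1.1 kcal/mol apart, within the allowance; that allowance is the span's longer side: a step can lie beyond the nearer end of the span and within the allowance; taken as it is, the barrier at B3LYP-D3(BJ)/def2-SVP misses that at B3LYP-D3(BJ)/def2-TZVP by 2.0 kcal/mol; this step is itself among the 57 steps counted.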